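`CN=[C:8]=[N:3]C.c1coc([C:6](=[O:7])[OH:5])n1`

Let us start with what sits on the atoms that matter. C8 is the central carbon of the carbodiimide, with a nitrogen on either side, and N3 is one of those nitrogens, carrying a methyl group just as its twin does. Across the board, C6 is the carboxyl carbon of the acid, bearing the carbonyl oxygen O7 and the hydroxyl oxygen O5, and H5 sits on O5. C6 stands directly on a ring. That ring has five members, one of them oxygen and one nitrogen.

Here is what we have drawn: `CN=[C:8]=[N:3]C.c1coc([C:6](=[O:7])[OH:5])n1>>C/N=[C:8](/[NH:3]C)[O:7][C:6](c1ncco1)=[O:5]`. As drawn, from left to right, this step is an addition of a carboxylic acid to a carbodiimide over a ring of six, giving the O-acylisourea. Reading the two sides, N3-H5 forms, C8-O7 forms and O5-H5 breaks. As drawn, N3-C8 drops to a single bond, C6-O5 rises to a double bond and O7-C6 drops to a single bond.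

The forecaster pictured a cyclic complex of the two partners with H5 already aimed at N3 and O7 over C8. The forecaster reasoned that both nitrogens would draw electron density off C8. The forecaster guessed a barrier height from that carbon and from the small methyl groups. It reasoned that a proton moving along a pre-formed contact should be cheap and should run ahead. The forecaster argued that protonating N3 would make C8 more electrophilic. It expected O5-H5 to lead and C8-O7 to lag as the heavier motion. It reasoned that the product would not shift the geometry strongly, and it expected a central transition state. The forecaster concluded that the heavy-atom bond would close after the saddle, so that the path would run in two stages through one transition state.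

From here on, energies are given in electronic energy at B3LYP-D3(BJ)/def2-SVP in the gas phase, unless something else is named, and a barrier is counted from the complex of the two partners. Throughout, bond orders are Wiberg bond orders in the IAO basis.

Where on the path does the transition state lie? The transition state comes at 31% of the stretch of the path in which the bonds change. We keep our eyes on H5, between N3 and O5, and on C8-O7. 31% into the stretch of the path in which the bonds change, the electronic energy at B3LYP-D3(BJ)/def2-SVP in the gas phase stands at 13.6 kcal/mol above the complex of the two partners; N3-H5 is 1.13 Å long (bond order 0.60), C8-O7 is 2.14 Å long (0.20), O5-H5 is 1.41 Å long (0.27).

For the height of this saddle we have a barrier in electronic energy above the complex of the two partners at ωB97M-V/def2-TZVP//B3LYP-D3(BJ)/def2-SVP in the gas phase that comes to 14.4 kcal/mol. We also have a barrier in electronic energy above the complex of the two partners at B3LYP-D3(BJ)/def2-SVP in the gas phase that comes to 13.6 kcal/mol. The blind forecast of 12.0 kcal/mol for the barrier in electronic energy above the complex of the two partners at B3LYP-D3(BJ)/def2-SVP in the gas phase lies 1.6 kcal/mol under the calculated value and counts as a hit. The blind forecast that the transition state would be central holds: the three forming and breaking bonds have made 51% of their change in bond order at the transition state, on average: by that measure (under 40% early, over 60% late) it is central; where it lies on the way, in per cent of the stretch, is another measure.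

Which bonds change together, and which one after the other? Along the path O5-H5 and N3-H5 change together, and along the path N3-H5 changes before C8-O7. As to the sequence of O5-H5 and C8-O7, the blind forecast that O5-H5 would change before C8-O7 along the path holds: along the path O5-H5 changes before C8-O7. For the shape of the path, the forecast that the path would run in two stages does not hold: the path has a single stage.

Then we look at C8-O7 once more. 77% into the stretch of the path in which the bonds change, the electronic energy at B3LYP-D3(BJ)/def2-SVP in the gas phase stands at 4.2 kcal/mol above the complex of the two partners; N3-H5 is 1.02 Å long (bond order 0.80), C8-O7 is 1.56 Å long (0.75), O5-H5 is 1.69 Å long (0.09). At 77% of that stretch the path is not yet at its end: the energy there lies 10.6 kcal/mol above the minimum at the product end of the path. The calculation gives a reaction energy of -6.4 kcal/mol in electronic energy between the minima at the two ends of the path at B3LYP-D3(BJ)/def2-SVP in the gas phase.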